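Two bonds change in `N(C/C=C\c1occ(n1)C(OCc1cccc2c1[c:9]([Cl:6])cn2Cc1c(cc(F)cc1)F)=O)C(=O)OC.n1ccc[n-:5]1>>c1c[n:5](nc1)-[c:9]1cn(c2cccc(c12)COC(c1nc(oc1)/C=C\CNC(OC)=O)=O)Cc1ccc(F)cc1F.[Cl-:6]`: C9-N5 forms and C9-Cl6 breaks. In the reactants, C9 is a carbon of the five-membered ring of the indole core and carries Cl6, while N5 bears the negative charge of the pyrazolide; in the products, C9 carries N5 and Cl6 is a chloride ion. The carbamate chain, the oxazole ring, the ester group and the difluorobenzyl group appear on both sides as drawn. The drawing shows an attack of an anion at an aromatic carbon that bears a halogen. How high is the barrier of this step? Which number does it take when the kind of energy changes, and which when the count begins from a different zero?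

The numbers need a convention: barriers start from the isolated molecules, in gas-phase electronic energy, unless said otherwise. Both energies and geometries are those of OrbMol v2, which is a neural network potential. For the saddle point, the calculation finds a barrier that comes to 3.7 kcal/mol above the isolated molecules, in electronic energy. The next kind of energy on hand is free energy, with its low modes treated after Grimme: each vibration's entropy lies between that of a harmonic oscillator and that of a free rotor, the softer the vibration the closer to the rotor, while zero-point energy and enthalpy stay harmonic. On this footing the saddle point shows a barrier that comes to 16.7 kcal/mol above the isolated molecules, in free energy (low modes after Grimme, 298 K, 1 atm). Put as a shift, free energy instead of electronic energy raises the barrier measured from the separate molecules by 13.0 kcal/mol. The path began from one starting conformer.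

From where is the count made? Two partners offer a second zero, the joint minimum that the substrate and the pyrazolide form with each other. The calculation then gives a barrier that comes to 33.5 kcal/mol above the complex of the two partners, in electronic energy. From the two partners' complex the electronic barrier is 29.8 kcal/mol higher than from the isolated molecules. In free energy, the same count comes out as a barrier that comes to 33.2 kcal/mol above the partners' complex, in free energy. The step has a reaction energy of -27.1 kcal/mol between the path's two minima, where the products remain together as one complex (a count from the complex of the reactants, not from the separate molecules), in electronic energy. The potential approximates ωB97M-V with def2-TZVPD. A shift fitted to DFT on similar steps lowered the energy of the saddle point by three tenths of a kcal/mol.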